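What barrier, what lengths of the forming bonds and what kind of transition state belong to the step `CS(=O)(=O)[N:6]=[N+:1]=[N-:8].Cc1ccc(C[C:5]#[CH:4])cc1>>Cc1ccc(C[c:5]2[n:6](S(C)(=O)=O)[n:1][n:8][cH:4]2)cc1`?

On seeing the structures the forecaster thought that the methanesulfonyl group on N6 would pull electron density out of the azide. The step drawn here, read from left to right, is a 1,3-dipolar cycloaddition of an azide to an alkyne. Partner A is `CS(=O)(=O)[N:6]=[N+:1]=[N-:8]`, which bears N1, N6 and N8, and partner B is `[CH:4]#[C:5]Cc1ccc(C)cc1`, which bears C4 and C5. N6 carries the methanesulfonyl group, C5 carries the methylbenzyl group and C4 carries a hydrogen. N1 stands between N6 and N8, and C5 and C4 are joined by the triple bond. Two bonds form, N6-C5 and N8-C4. The product holds a five-membered ring.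

The forecaster reasoned that the azide would be electron-poor and that the alkyne would be mildly electron-rich. The main interaction should run from the filled orbital of the alkyne into the empty orbital of the azide. The forecaster argued that this flow would ease the climb. Some cost should remain in the azide bending from linear and in the triple bond bending its substituents back. The forecaster judged the barrier from the balance of these two effects.

The forming bonds were the next question. The forecaster reasoned that the hydrogen-bearing C4 would be open and mistook N8 for the most nucleophilic end, which in an azide is the substituted nitrogen, here N6. On the forecaster's reasoning, N8-C4 should be the more advanced forming bond at the transition state. The forecaster reasoned that the sulfonyl group at N6 and the benzyl arm at C5 would hold N6-C5 back. Both distances should stay clear of the final ring bonds, with the azide already bent and the alkyne substituents tilting. The forecaster concluded that this geometry would place the transition state in the middle of the path.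

Now the answer, beginning with the shape of the path. The path runs in one stage. The transition state has a single imaginary frequency of 397i cm-1. Of the stretching of the two forming bonds in the imaginary mode, N6-C5 makes up 29%, and of the stretching of the two forming bonds in the imaginary mode, N8-C4 makes up 71%.

How high is the climb? Unless something else is named, an energy here is an electronic energy at B3LYP-D3(BJ)/def2-TZVP on geometries from B3LYP-D3(BJ)/def2-SVP in the gas phase, and a barrier is counted from the complex of the two partners. The calculation gives a 20.8 kcal/mol barrier in electronic energy above the complex of the two partners at B3LYP-D3(BJ)/def2-TZVP//B3LYP-D3(BJ)/def2-SVP in the gas phase. The blind forecast of 22.0 kcal/mol for the barrier in electronic energy above the complex of the two partners at B3LYP-D3(BJ)/def2-TZVP//B3LYP-D3(BJ)/def2-SVP in the gas phase was 1.2 kcal/mol too high, which counts as a hit. The path ends at the ring, with a reaction energy in electronic energy between the minima at the two ends of the path at B3LYP-D3(BJ)/def2-TZVP//B3LYP-D3(BJ)/def2-SVP in the gas phase that comes to -53.3 kcal/mol.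

What are the distances at the saddle point? Its geometry has N6-C5 measuring 2.24 Å at the transition state. The forecast of 2.35 Å for N6-C5 was 0.11 Å too long, which counts as a hit. The optimised structure also shows N8-C4 measuring 2.11 Å. The forecast of 2.15 Å for N8-C4 was 0.04 Å too long, which counts as a hit. N8-C4 at the transition state, 2.11 Å, is shorter than N6-C5, 2.24 Å. In the finished ring the calculation has N6-C5 measuring 1.38 Å at the product end of the path and N8-C4 measuring 1.37 Å.

What remains is the position of the transition state on the path. The charges are IAO charges and the bond orders are of Wiberg's kind, in the IAO basis, at B3LYP-D3(BJ)/def2-SVP. The saddle point carries a bond order of 0.23 for N6-C5 at the transition state and a bond order of 0.34 for N8-C4. Inside the two partners the same structure has a bond order of 2.12 for N1-N8 and a bond order of 2.52 for C5-C4. How far have the new bonds come? N6-C5 stands at 19% of its change in bond order, and N8-C4 stands at 25% of its change in bond order. The two forming bonds have made 22% of their change in bond order on average, with a synchronicity of 0.85 at the transition state. The blind forecast that the transition state would be central does not hold: this is an early transition state.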